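The structures as drawn put different groups on the atoms that react: `Clc1ccccc1[N:4]=[N+:3]=[N-:2].C[C:6]([N+](=O)[O-])=[CH2:5]>>C[C@:6]1([N+](=O)[O-])[N:2]=[N:3][N:4](c2ccccc2Cl)[CH2:5]1`. In the azide, N4 carries a benzene ring with a chlorine on the ring carbon next to the point of attachment, N3 is the central nitrogen and N2 is the terminal one. In the alkene, C6 bears a methyl group and a nitro group, and C5 is a methylene end with two hydrogens. Two bonds form, N4-C5 and N2-C6, while N4-N3 and C5-C6 each drop to a single bond. The product as drawn holds a ring of five atoms, three nitrogens and two carbons. The step drawn here, read from left to right, is a 1,3-dipolar cycloaddition of an azide to an alkene.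

From these structures one would expect the nitro group to lower the alkene's empty orbital and so reduce the barrier. The forecaster thought that the two groups on C6 and the chlorine on the ring would push the other way. The forecaster concluded that the nitro group would count for the stronger influence. The forecaster reasoned that trading two pi bonds for two sigma bonds should release energy. It thought that the substituted C6 and the lost nitro conjugation would trim that gain.

Energies are given in electronic energy at ωB97M-V/def2-TZVP//B3LYP-D3(BJ)/def2-SVP in the gas phase, unless something else is named, and a barrier is counted from the separated molecules. For the saddle point of this step, the calculation gives a barrier in electronic energy above the separated molecules at ωB97M-V/def2-TZVP//B3LYP-D3(BJ)/def2-SVP in the gas phase that comes to 15.2 kcal/mol. The blind forecast of 17.0 kcal/mol for the barrier in electronic energy above the separated molecules at ωB97M-V/def2-TZVP//B3LYP-D3(BJ)/def2-SVP in the gas phase lies 1.8 kcal/mol over the calculated value and counts as a hit.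

That single figure is one choice among several kinds of energy. Zero-point energy is the vibrational energy that a molecule keeps even in its lowest vibrational state. Including it, the calculation arrives at a barrier in electronic energy with zero-point energy above the separated molecules at ωB97M-V/def2-TZVP//B3LYP-D3(BJ)/def2-SVP in the gas phase that comes to 16.3 kcal/mol. Next comes a barrier in enthalpy above the separated molecules at ωB97M-V/def2-TZVP//B3LYP-D3(BJ)/def2-SVP in the gas phase that comes to 15.8 kcal/mol. The thermal ladder then reaches a barrier in free energy (harmonic, 1 atm) above the separated molecules at ωB97M-V/def2-TZVP//B3LYP-D3(BJ)/def2-SVP in the gas phase that comes to 29.9 kcal/mol. A different treatment of the low modes yields a barrier in free energy (low modes after Grimme, 1 atm) above the separated molecules at ωB97M-V/def2-TZVP//B3LYP-D3(BJ)/def2-SVP in the gas phase that comes to 30.4 kcal/mol. With the other standard state, the two treatments stand at a barrier in free energy (harmonic, 1 M) above the separated molecules at ωB97M-V/def2-TZVP//B3LYP-D3(BJ)/def2-SVP in the gas phase that comes to 28.0 kcal/mol and a barrier in free energy (low modes after Grimme, 1 M) above the separated molecules at ωB97M-V/def2-TZVP//B3LYP-D3(BJ)/def2-SVP in the gas phase that comes to 28.5 kcal/mol.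

The geometries can stay fixed while the method changes. On the geometries optimised at B3LYP-D3(BJ)/def2-SVP, the saddle point's and those of the minima on both sides, the barrier in electronic energy above the separated molecules in the gas phase comes to 10.7 kcal/mol at B3LYP-D3(BJ)/def2-SVP, 17.4 kcal/mol at B3LYP/6-31G(d), 9.4 kcal/mol at B3LYP-D3(BJ)/6-31G(d), 18.4 kcal/mol at ωB97X-D/def2-TZVP and 15.2 kcal/mol at ωB97M-V/def2-TZVP. Set against the geometry's own level, in electronic energy in the gas phase, the change from B3LYP-D3(BJ)/def2-SVP to B3LYP/6-31G(d)//B3LYP-D3(BJ)/def2-SVP raises the barrier, counted from the separated molecules, by 6.7 kcal/mol. In the same comparison, in electronic energy in the gas phase, the change from B3LYP-D3(BJ)/def2-SVP to B3LYP-D3(BJ)/6-31G(d)//B3LYP-D3(BJ)/def2-SVP lowers the barrier, counted from the separated molecules, by 1.3 kcal/mol. The last entry of that comparison is this: in electronic energy in the gas phase, the change from B3LYP-D3(BJ)/def2-SVP to ωB97X-D/def2-TZVP//B3LYP-D3(BJ)/def2-SVP raises the barrier, counted from the separated molecules, by 7.7 kcal/mol.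

The step leads to a reaction energy in electronic energy between the minima at the two ends of the path at ωB97M-V/def2-TZVP//B3LYP-D3(BJ)/def2-SVP in the gas phase that comes to -23.6 kcal/mol. The geometry's own level has a reaction energy in electronic energy between the minima at the two ends of the path at B3LYP-D3(BJ)/def2-SVP in the gas phase that comes to -17.2 kcal/mol. The separated partners show a reaction energy in electronic energy between the separate, relaxed molecules of the two sides at ωB97M-V/def2-TZVP//B3LYP-D3(BJ)/def2-SVP in the gas phase that comes to -31.4 kcal/mol. The blind forecast of -24.0 kcal/mol for the reaction energy in electronic energy between the separate, relaxed molecules of the two sides at ωB97M-V/def2-TZVP//B3LYP-D3(BJ)/def2-SVP in the gas phase lies 7.4 kcal/mol over the calculated value.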